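`CC(=O)[N-:9][N+:4](C)=[CH2:6].C/[CH:5]=[CH:7]/C#N`

Notes on this one. In the first partner, N9 carries an acetyl group and a formal negative charge; its neighbour N4 carries a methyl group, a formal positive charge and a double bond to the methylene end C6. In the second partner, C5 carries a methyl group, C7 carries a cyano group, and a double bond links the two, with methyl and cyano drawn trans. The whole step as drawn is `CC(=O)[N-:9][N+:4](C)=[CH2:6].C/[CH:5]=[CH:7]/C#N>>CC(=O)[N:9]1[N:4](C)[CH2:6][C@@H:5](C)[C@@H:7]1C#N`. As drawn, from left to right, this step is a 1,3-dipolar cycloaddition of an azomethine imine to an alkene. The azomethine imine alone is `[CH2:6]=[N+:4](C)[N-:9]C(C)=O`, the alkene alone is `C/[CH:5]=[CH:7]/C#N`, and the single product is `CC(=O)[N:9]1[C@@H:7](C#N)[C@H:5](C)[CH2:6][N:4]1C`. That product has a five-membered ring holding two neighbouring nitrogens, and it carries no formal charges. Every atom of both reactants ends up in the product. Two bonds are new on the product side. C6-C5 forms between the methylene end and the methyl-bearing carbon. N9-C7 forms between the acetyl-bearing nitrogen and the cyano-bearing carbon. C6-N4 drops to a single bond. C5-C7 drops to a single bond. In the product, C5 and C7 are stereocentres, each bearing one hydrogen.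

All energies are electronic energies in the gas phase; each reaction energy is taken between the separate, relaxed molecules of the two sides; both levels are run on one set of geometries, from B3LYP-D3(BJ)/def2-SVP. This step's reaction energy reads -37.4 kcal/mol at B3LYP-D3(BJ)/def2-SVP and -29.7 kcal/mol at B3LYP-D3(BJ)/def2-TZVP: the reaction energy shifts by +7.7 kcal/mol. For this class (238 counted steps), the median shift is +8.8 kcal/mol, with eight of ten between +8.0 kcal/mol and +10.1 kcal/mol; this step, one of those counted, lies under that span. Given a further step of the class, add 8.8 kcal/mol to the value at B3LYP-D3(BJ)/def2-SVP, and the result estimates its reaction energy at B3LYP-D3(BJ)/def2-TZVP, with a margin of 1.3 kcal/mol, as far as that span reaches from the median; the margin is on the shift between the two levels alone, not on how accurate either level is. Worked on this step, -37.4 kcal/mol plus 8.8 kcal/mol makes -28.6 kcal/mol, against -29.7 kcal/mol at B3LYP-D3(BJ)/def2-TZVP; 1.1 kcal/mol apart, inside the margin; since the margin is the span's longer side, a step beyond the end nearer the median can still lie inside it.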